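How high is the barrier of this step, `C[C:5]#[N+:4][S-:9].CN(c1ccccc1)[C:7]#[N:2]>>CN(c1ccccc1)[c:7]1[s:9][n:4][c:5](C)[n:2]1`, and how far does that number differ from one level of theory to another?

Start with the bonds. Two new bonds form, C5-N2 and S9-C7. Nothing is drawn as breaking outright: C5-N4 and N2-C7 start as triple bonds and end as bonds of the ring. In the first reactant, C5 carries the methyl group and is triply bonded to N4, and N4 is bonded to S9. N4 has the formal positive charge and S9 the formal negative charge. In the second reactant, C7 is triply bonded to N2 and carries the nitrogen with its methyl and phenyl groups. The ring of the product holds five atoms: S9, N4, C5, N2 and C7. As drawn, from left to right, this step is a 1,3-dipolar cycloaddition of a nitrile sulfide to a nitrile.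

The saddle point of this step and the minima on both sides were optimised at B3LYP-D3(BJ)/def2-SVP in gas phase; every other level here is a single point on those geometries. Two things are open. How high does the saddle point stand above the two reactants, and how much energy does the whole step release? And what do those two numbers come to when the basis set or the dispersion term changes?

Barriers are counted from the separated molecules; unless something else is named they are given in electronic energy, in the gas phase, at B3LYP-D3(BJ)/def2-SVP. For the saddle point, the calculation gives a barrier of 2.5 kcal/mol in electronic energy above the separated molecules at B3LYP-D3(BJ)/def2-SVP in the gas phase. The whole step comes out with a reaction energy in electronic energy between the separate, relaxed molecules of the two sides at B3LYP-D3(BJ)/def2-SVP in the gas phase that comes to -58.1 kcal/mol.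

Now take the basis set. The next single point has a barrier of 3.7 kcal/mol in electronic energy above the separated molecules at B3LYP-D3(BJ)/6-31G(d)//B3LYP-D3(BJ)/def2-SVP in the gas phase. For reactants and product, it shows a reaction energy in electronic energy between the separate, relaxed molecules of the two sides at B3LYP-D3(BJ)/6-31G(d)//B3LYP-D3(BJ)/def2-SVP in the gas phase that comes to -57.4 kcal/mol. In electronic energy in the gas phase, the change from B3LYP-D3(BJ)/def2-SVP to B3LYP-D3(BJ)/6-31G(d)//B3LYP-D3(BJ)/def2-SVP raises the barrier, counted from the separated molecules, by 1.2 kcal/mol.

The last level keeps that basis set and leaves out the dispersion term. Its single point yields a barrier of 10.3 kcal/mol in electronic energy above the separated molecules at B3LYP/6-31G(d)//B3LYP-D3(BJ)/def2-SVP in the gas phase. Reactants and product are separated there by a reaction energy in electronic energy between the separate, relaxed molecules of the two sides at B3LYP/6-31G(d)//B3LYP-D3(BJ)/def2-SVP in the gas phase that comes to -49.8 kcal/mol. In electronic energy in the gas phase, the change from B3LYP-D3(BJ)/def2-SVP to B3LYP/6-31G(d)//B3LYP-D3(BJ)/def2-SVP raises the barrier, counted from the separated molecules, by 7.8 kcal/mol.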